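`FC(F)(F)O[C:7]([S:9][CH2:2][CH:4]=[CH2:6])=[CH2:5]`

As drawn, C7 of the left-hand molecule holds a sulfur, S9, and an oxygen bearing a trifluoromethyl group, and it is double-bonded to a methylene end, C5, while S9 carries the allyl chain of C2, C4 and C6: `FC(F)(F)O[C:7]([S:9][CH2:2][CH:4]=[CH2:6])=[CH2:5]>>FC(F)(F)O[C:7](=[S:9])[CH2:5][CH2:6][CH:4]=[CH2:2]`. The step drawn here, read from left to right, is a Claisen-type [3,3]-sigmatropic rearrangement of an allyl vinyl or allyl aryl ether, sulfide or amine. The reactant is a sulfide with S9 bridging C7 and C2. C2 is a methylene group, C4 carries one hydrogen, and C6 is a second methylene end, double-bonded to C4. C5 and C6, the two methylene ends, are the atoms that meet: C5-C6 forms. At the far end of the chain, S9-C2 breaks, and S9 leaves the allyl chain. C7-S9 rises to a double bond, and C5-C7 drops to a single bond. Along the chain, C4-C6 drops to a single bond, and C2-C4 rises to a double bond. In the product, C7 holds the oxygen, the double-bonded S9 and C5, and C5 is joined through C6 to C4. C2 has become the methylene end of the new alkene. A solvent model enters by single points alone, on the geometries optimised in the gas phase; barriers are told in electronic energy, at B3LYP-D3(BJ)/def2-SVP; the zero of every barrier is the reactant at its lowest located minimum. For this step the calculation gives a barrier of 17.5 kcal/mol in the gas phase and of 17.0 kcal/mol in a conductor-like polarizable continuum model of toluene, a shift of -0.5 kcal/mol with the change of medium. Across the 2,229 steps counted in this class, the barrier shifts by a median of -0.6 kcal/mol, in eight of ten steps by -1.1 kcal/mol to -0.1 kcal/mol; this step belongs to those counted and lies within that span. Where a further step of this class comes in, the barrier in the conductor-like model of toluene is estimated as the one in the gas phase less 0.6 kcal/mol, the margin being 0.5 kcal/mol, the span's greatest distance from the median; that margin is on the change of medium alone; more than half of the median shift is margin here (0.5 kcal/mol of 0.6 kcal/mol): the direction carries to a further step, the size much less so. For the step at hand, 17.5 kcal/mol less 0.6 kcal/mol gives 16.9 kcal/mol; the calculation in the conductor-like model of toluene gives 17.0 kcal/mol, a distance of 0.1 kcal/mol, inside the margin; had nothing been taken off, 0.5 kcal/mol would lie between the two.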